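What could a forecaster see here, and what was hidden? Visible were the drawn structures: ethylene, `[CH2:3]=[CH2:5]`, and its partner `[H]/N=[C:8](\C(=O)O)[NH2:2]`, and the single product `[H]/N=[C:8](\C(=O)O)[CH2:5][CH2:3][NH2:2]`. Visible too was the list of changes. C5-C8 forms, C3-N2 forms, and C8-N2 breaks, so the amino group is bonded to C8 in the reactant and to C3 in the product. C5-C3 drops to a single bond. The reacting atoms form a ring of four atoms at the saddle point. Hidden was every number: every height and length, and the share of change of each bond.

How did the reasoning go from there? The forecaster reasoned that the lone pair on the amino nitrogen is shared with the imine, and it reasoned that this should make the bond from that nitrogen to the imine carbon hard to stretch. The forecaster judged the addition of a single bond across an alkene in a small ring to be electronically disfavoured. It thought that neither partner offers a polarisation that could help, and that the acid group would stabilise charge only slightly. A very high barrier was therefore expected. The forecaster argued that the strong bond would have to loosen considerably before the new bonds could compensate. It expected the product to lie only somewhat below the reactants. The transition state should therefore be central, the forecaster concluded, with the new bond to nitrogen still long and the old one clearly stretched.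

What has to be known before any number is trusted? Whose numbers they are.

The RGD1 data set reports no path followed from this saddle point at a DFT level; it assigned the saddle point to this reaction with a trained classifier. The saddle point and the energies are the set's: electronic energies at B3LYP-D3/TZVP in the gas phase, each side as the set optimised it, each molecule on its own. Ours, at B3LYP-D3(BJ)/def2-SVP on the set's geometries, are the bond orders (Wiberg, IAO basis) and the IAO charges.

The geometry comes up for inspection now. How long is the new bond to nitrogen at the saddle point? The optimised structure has C3-N2 at 1.70 Å at the transition state. On this distance, the forecast of 2.10 Å for C3-N2 came out 0.40 Å too long. What of the bond that has to break? Here the geometry shows C8-N2 at 1.49 Å. The forecast of 2.00 Å for C8-N2 came out 0.51 Å too long. The remaining side of the ring is the new carbon-carbon contact, and there the structure has C5-C8 at 2.33 Å.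

Lengths alone do not tell how far each bond has changed, and for that the bond orders are needed. Read bond by bond: C3-N2 has made 65% of its change in bond order, and C8-N2 has made 26% of its change in bond order. For the carbon-carbon bond, C5-C8 has made 20% of its change in bond order. Within ethylene the analysis finds C5-C3 with a bond order of 1.21. How unevenly is the change spread? At the transition state, C3-N2 is further along than C5-C8, and the evenness measure is a synchronicity of 0.61 at the transition state. Across the ring, the three forming and breaking bonds have made 37% of their change in bond order on average at the transition state. As to where the saddle point stands between the two sides, the blind forecast that the transition state would be central does not hold: the transition state is early.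

Only the energies remain to be asked about. Where does the product lie? The calculation gives a reaction energy that comes to -10.0 kcal/mol. How high is the way back? It has a reverse barrier of 59.0 kcal/mol above the product. And how high is the forward climb? It comes out as a barrier above the separate reactants that comes to 49.0 kcal/mol. Regarding that height, the blind forecast of 65.0 kcal/mol for the barrier came out 16.0 kcal/mol too high.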